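In `Clc1cccc([C@H:7]([O:9][CH:4]=[CH2:8])[CH:1]=[CH2:2])c1` the carbon C7 carries three groups: the chlorophenyl ring, the ether oxygen O9 and the vinyl group that begins at C1. O9 is bonded on its other side to C4, which is joined to the methylene end C8. On the way to `Clc1cccc(/[CH:7]=[CH:1]\[CH2:2][CH2:8][CH:4]=[O:9])c1` C8-C2 forms and O9-C7 breaks. C4-O9 rises to a double bond and C7-C1 rises to a double bond, while C8-C4 drops to a single bond and C1-C2 drops to a single bond. The reacting atoms form a ring of six atoms at the transition state, and its shape is a boat.

The forecaster reasoned that the aryl ring on C7 should stabilise the carbon that lets go of oxygen, and that the chlorine would blunt this help. It reasoned further that the boat should lie above a chair arrangement. The barrier was therefore expected somewhat above the usual range of an unactivated rearrangement of this type. For the reaction energy the forecaster argued that trading a carbon-carbon pi bond for a carbon-oxygen pi bond should release energy. It thought that conjugation of the new alkene with the ring would add to this, and that the cis geometry would take some of it back.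

For the energies a convention is needed: barriers are counted from the reactant at its lowest located minimum; unless something else is named they are given in electronic energy, in the gas phase, at ωB97M-V/def2-TZVP//B3LYP-D3(BJ)/def2-SVP. The saddle point stands at a barrier of 36.8 kcal/mol in electronic energy above the reactant at its lowest located minimum at ωB97M-V/def2-TZVP//B3LYP-D3(BJ)/def2-SVP in the gas phase. The blind forecast of 31.0 kcal/mol for the barrier in electronic energy above the reactant at its lowest located minimum at ωB97M-V/def2-TZVP//B3LYP-D3(BJ)/def2-SVP in the gas phase lies 5.8 kcal/mol under the calculated value. The product side of the step: the blind forecast of -22.0 kcal/mol for the reaction energy in electronic energy between the separate, relaxed molecules of the two sides at ωB97M-V/def2-TZVP//B3LYP-D3(BJ)/def2-SVP in the gas phase lies 4.1 kcal/mol under the calculated value.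

The same saddle point has other barriers in other kinds of energy. With vibrations at rest included, going from electronic energy to electronic energy with zero-point energy at B3LYP-D3(BJ)/def2-SVP in the gas phase lowers the barrier, counted from the reactant at its lowest located minimum, by 1.4 kcal/mol. Next, going from electronic energy to enthalpy at B3LYP-D3(BJ)/def2-SVP in the gas phase lowers the barrier, counted from the reactant at its lowest located minimum, by 1.7 kcal/mol. The free energy of activation is the difference in free energy between the saddle point and the reactant, thermal and entropic terms included. The calculation finds a barrier of 36.1 kcal/mol in free energy (harmonic, 1 atm) above the reactant at its lowest located minimum at ωB97M-V/def2-TZVP//B3LYP-D3(BJ)/def2-SVP in the gas phase. With the other treatment of the low modes there is a barrier of 35.9 kcal/mol in free energy (low modes after Grimme, 1 atm) above the reactant at its lowest located minimum at ωB97M-V/def2-TZVP//B3LYP-D3(BJ)/def2-SVP in the gas phase, and with the other standard state a barrier of 35.9 kcal/mol in free energy (low modes after Grimme, 1 M) above the reactant at its lowest located minimum at ωB97M-V/def2-TZVP//B3LYP-D3(BJ)/def2-SVP in the gas phase.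

The level of theory remains: keeping the structures of the saddle point and of the minima on both sides as B3LYP-D3(BJ)/def2-SVP gave them, the barrier in electronic energy above the reactant at its lowest located minimum in the gas phase is 29.4 kcal/mol at B3LYP-D3(BJ)/def2-SVP, 27.4 kcal/mol at B3LYP-D3(BJ)/6-31G(d), 37.6 kcal/mol at ωB97X-D/def2-SVP and 36.8 kcal/mol at ωB97M-V/def2-TZVP. As for the basis set, set against B3LYP-D3(BJ)/def2-SVP, B3LYP-D3(BJ)/6-31G(d)//B3LYP-D3(BJ)/def2-SVP lowers the barrier, counted from the reactant at its lowest located minimum, by 2.0 kcal/mol, both in electronic energy in the gas phase. As for the functional, set against B3LYP-D3(BJ)/def2-SVP, ωB97X-D/def2-SVP//B3LYP-D3(BJ)/def2-SVP raises the barrier, counted from the reactant at its lowest located minimum, by 8.3 kcal/mol, both in electronic energy in the gas phase.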